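What does this step join to what, atom by atom, and which groups sit at the atoms that react?

Read the groups at the reacting atoms straight off the drawing: `Fc1cccc([C:9]#[N+:6][O-:3])c1.CC(=O)[C:5]#[CH:4]>>CC(=O)[c:5]1[c:9](-c2cccc(F)c2)[n:6][o:3][cH:4]1`.

As drawn, from left to right, this step is a 1,3-dipolar cycloaddition of a nitrile oxide to an alkyne.

On the left stands `[O-:3][N+:6]#[C:9]c1cccc(F)c1`, in which a benzene ring is attached to C9 and carries fluorine meta to that carbon. C9 is triple-bonded to N6, N6 has a formal positive charge, and O3, bonded to N6, has a formal negative charge. Its partner, `[CH:4]#[C:5]C(C)=O`, is a ketone with a terminal alkyne: C5 and C4 are joined by a triple bond, C5 carries the acetyl group, and C4 carries one hydrogen.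

On the right stands `CC(=O)[c:5]1[cH:4][o:3][n:6][c:9]1-c1cccc(F)c1`, an isoxazole with no formal charges. Its ring of five atoms runs O3, C4, C5, C9, N6 and back to O3.

Two new bonds stand on the product side. C9-C5 forms, joining the carbon that bears the fluorinated ring to the carbon that bears the acetyl group. O3-C4 forms, joining the negatively charged oxygen to the alkyne carbon that bears hydrogen. No bond is gone outright as drawn. C9-N6, triple on the left, drops to a double bond in the ring. C5-C4, triple on the left, drops to a double bond in the ring as well.

All energies are electronic energies in the gas phase; each reaction energy is taken between the separate, relaxed molecules of the two sides; the two levels differ in how the energy is computed, not in the structures: the geometries are those of B3LYP-D3(BJ)/def2-SVP.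

For this step the calculation gives a reaction energy of -80.6 kcal/mol at M06-2X/def2-TZVP and of -85.1 kcal/mol at ωB97M-V/def2-TZVP; that is a shift of -4.5 kcal/mol.

For this class (373 counted steps), the shift has a median of -4.8 kcal/mol, eight of ten from -5.6 kcal/mol to -4.0 kcal/mol; this step is among those counted and lies inside that span.

On a further step of the class, the estimate of the reaction energy at ωB97M-V/def2-TZVP is the value at M06-2X/def2-TZVP less 4.8 kcal/mol, usually to within 0.8 kcal/mol, that span's farthest reach from its median; the margin is on the shift between the two levels alone, not on how accurate either level is.

For this step the rule yields -80.6 kcal/mol less 4.8 kcal/mol, that is -85.4 kcal/mol, where ωB97M-V/def2-TZVP gives -85.1 kcal/mol; the difference, 0.3 kcal/mol, is inside the margin; the rule aside, 4.5 kcal/mol separates the value at M06-2X/def2-TZVP from the value at ωB97M-V/def2-TZVP.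

How often such an estimate holds was counted on some computed cases of the class; for further cases it may hold less often.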